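Two bonds have to be made in `CC(C)(C)[N:9]=[N+:3]=[N-:4].COC(=O)C[C:1]#[CH:6]>>COC(=O)C[c:1]1[n:9](C(C)(C)C)[n:3][n:4][cH:6]1`: N9-C1 and N4-C6. No bond is drawn as breaking. N9-N3, N3-N4 and C1-C6 stay between the same atoms, and each of them is drawn differently on the two sides of the arrow.

On the left stands the azide `CC(C)(C)[N:9]=[N+:3]=[N-:4]`, a chain of three nitrogens, N9, N3 and N4, with a tert-butyl group on N9. N3 carries the formal positive charge and N4 the formal negative charge. Beside it stands the alkyne `[CH:6]#[C:1]CC(=O)OC`. Its triple bond runs from C1 to C6: C6 bears a hydrogen, and C1 bears a methylene group that leads on to the methyl ester.

On the right, the product `COC(=O)C[c:1]1[cH:6][n:4][n:3][n:9]1C(C)(C)C` holds a five-membered ring of three nitrogens and two carbons. The new bonds join the two ends of the nitrogen chain, N9 and N4, to the two ends of the triple bond, C1 and C6. The tert-butyl group stays on N9, the ester side chain stays on C1, and C6 keeps its hydrogen.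

The step drawn here, read from left to right, is a 1,3-dipolar cycloaddition of an azide to an alkyne.

Two conventions serve from here on. Unless the sentence names something else, read every energy as electronic energy at B3LYP-D3(BJ)/def2-SVP in the gas phase and every barrier as measured from the complex of the two partners. Charges are IAO charges and bond orders are Wiberg bond orders in the IAO basis.

Now to the four atoms N9, C1, N4 and C6 on the climb. What lengths and bond orders do N9-C1 and N4-C6 show on the way up? The point at 24% of the stretch of the path in which the bonds change has an electronic energy at B3LYP-D3(BJ)/def2-SVP in the gas phase of 21.0 kcal/mol above the complex of the two partners, with 2.34 Å for N9-C1 (bond order 0.19), 2.13 Å for N4-C6 (0.27).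

With those atoms in view, where does the transition state lie? 31% of the stretch of the path in which the bonds change lies before the transition state.

How far have the forming bonds come there? At the transition state the two forming bonds stand, on average, at 24% of their change in bond order; under 40% counts as early and over 60% as late, so it is early; the per cent of the stretch measures something else, the place on the way.

And how high does the transition state stand? The computed transition state carries a barrier of 21.8 kcal/mol at B3LYP-D3(BJ)/def2-SVP in the gas phase, in electronic energy, above the complex of the two partners. Beside it stands a barrier of 26.6 kcal/mol at ωB97M-V/def2-TZVP//B3LYP-D3(BJ)/def2-SVP in the gas phase, in electronic energy, above the complex of the two partners.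

Along the path the bonds change in one stage. What lengths and bond orders do N9-C1 and N4-C6 show beyond the transition state? The point at 74% of the stretch of the path in which the bonds change has an electronic energy at B3LYP-D3(BJ)/def2-SVP in the gas phase of 15.8 kcal/mol below the complex of the two partners, with 1.84 Å for N9-C1 (bond order 0.84), 1.46 Å for N4-C6 (1.14). The point at 74% of that stretch is not the path's end: its energy stands 48.2 kcal/mol above the minimum at the product end of the path. In the calculation, the step has a reaction energy of -64.0 kcal/mol at B3LYP-D3(BJ)/def2-SVP in the gas phase, in electronic energy, between the minima at the two ends of the path.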